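`CO[C@H:2]([CH2:8][CH:5]=[CH2:7])[C:4](F)=[CH2:1]`

The ring to inspect is the one that C1, C4, C2, C8, C5 and C7 make up at the saddle point of `CO[C@H:2]([CH2:8][CH:5]=[CH2:7])[C:4](F)=[CH2:1]>>CO/[CH:2]=[C:4](\F)[CH2:1][CH2:7][CH:5]=[CH2:8]`: six atoms, in a chair. What has to change in that ring? Reading the two sides of the arrow, C7-C1 forms and C8-C2 breaks. C5-C8 rises to a double bond and C2-C4 rises to a double bond, while C7-C5 drops to a single bond and C4-C1 drops to a single bond. The methoxy group stands on C2 and the fluorine on C4, on both sides of the arrow. As drawn, from left to right, this step is a Cope rearrangement.

Before any number can be weighed, its origin has to be clear. The saddle point and the minima on both sides were optimised at B3LYP-D3(BJ)/def2-SVP, and each further level in this account is a single point on those structures. Two questions stay open. How high is the barrier at each level? And how far does each number lie from the one at the level of the geometry?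

Energies are given in electronic energy at B3LYP-D3(BJ)/def2-SVP in the gas phase and a barrier is counted from the reactant at its lowest located minimum, unless something else is named. The calculation arrives at a barrier that comes to 35.7 kcal/mol above the reactant at its lowest located minimum, in electronic energy at B3LYP-D3(BJ)/def2-SVP in the gas phase. What separates the two ends of the step? The same minima yield a 0.8 kcal/mol reaction energy between the reactant and the product, each at its lowest located minimum, in electronic energy at B3LYP-D3(BJ)/def2-SVP in the gas phase.

What does a different basis set give on these structures? The level to ask is B3LYP-D3(BJ)/6-31G(d). Its single point returns a barrier that comes to 35.1 kcal/mol above the reactant at its lowest located minimum, in electronic energy at B3LYP-D3(BJ)/6-31G(d)//B3LYP-D3(BJ)/def2-SVP in the gas phase. For the two ends of the step there is a 1.0 kcal/mol reaction energy between the reactant and the product, each at its lowest located minimum, in electronic energy at B3LYP-D3(BJ)/6-31G(d)//B3LYP-D3(BJ)/def2-SVP in the gas phase. How large is the shift? With B3LYP-D3(BJ)/def2-SVP as the reference, B3LYP-D3(BJ)/6-31G(d)//B3LYP-D3(BJ)/def2-SVP moves the barrier, counted from the reactant at its lowest located minimum, by no more than 0.6 kcal/mol, in electronic energy in the gas phase: the two values count as about the same.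

Now functional and basis set both change, with M06-2X/def2-TZVP. What becomes of the barrier? This single point yields a barrier that comes to 40.7 kcal/mol above the reactant at its lowest located minimum, in electronic energy at M06-2X/def2-TZVP//B3LYP-D3(BJ)/def2-SVP in the gas phase. Beside it stands a 2.3 kcal/mol reaction energy between the reactant and the product, each at its lowest located minimum, in electronic energy at M06-2X/def2-TZVP//B3LYP-D3(BJ)/def2-SVP in the gas phase. And the shift? With B3LYP-D3(BJ)/def2-SVP as the reference, M06-2X/def2-TZVP//B3LYP-D3(BJ)/def2-SVP gives a barrier, counted from the reactant at its lowest located minimum, that is 5.0 kcal/mol higher, in electronic energy in the gas phase.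

One level remains, ωB97X-D/def2-TZVP, and the same questions go to it. Its single point brings a barrier that comes to 42.7 kcal/mol above the reactant at its lowest located minimum, in electronic energy at ωB97X-D/def2-TZVP//B3LYP-D3(BJ)/def2-SVP in the gas phase. For the ends of the step it brings a 1.7 kcal/mol reaction energy between the reactant and the product, each at its lowest located minimum, in electronic energy at ωB97X-D/def2-TZVP//B3LYP-D3(BJ)/def2-SVP in the gas phase. What is the shift here? With B3LYP-D3(BJ)/def2-SVP as the reference, ωB97X-D/def2-TZVP//B3LYP-D3(BJ)/def2-SVP gives a barrier, counted from the reactant at its lowest located minimum, that is 7.0 kcal/mol higher, in electronic energy in the gas phase.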